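`CCOC(=O)[C:6]1=[CH:4][S:1][C:5](C)(C)[CH:8]=[CH:7]1`

Notes on one saddle point and the several numbers it can carry. Two methyl groups sit on C5, the saturated ring carbon, which is bonded to S1 and to C8. On the other side of S1 stands C4, which carries one hydrogen and is double-bonded to C6. The ester group sits on C6. C6 is singly bonded to C7, and C7 is double-bonded to C8. The ring as drawn has six atoms, one of them sulfur.

The change as drawn: `CCOC(=O)[C:6]1=[CH:4][S:1][C:5](C)(C)[CH:8]=[CH:7]1>>CCOC(=O)/[C:6]([CH:4]=[S:1])=[CH:7]/[CH:8]=[C:5](C)C`. S1-C5 breaks. S1-C4 rises to a double bond, C5-C8 rises to a double bond and C7-C6 rises to a double bond, while C8-C7 drops to a single bond and C6-C4 drops to a single bond. The step drawn here, read from left to right, is a six-electron ring opening of a 2H-thiopyran, in which the bond from sulfur to the saturated ring carbon breaks, to an open-chain thiocarbonyl compound with a cis middle double bond.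

What does the climb from the ring to the saddle point come to? How much does that number move when the energy is taken at other levels on the same structures? How far does a continuum solvent move it? And where does the step end?

What follows is electronic energy at ωB97M-V/def2-TZVP on geometries from B3LYP-D3(BJ)/def2-SVP in the gas phase wherever nothing else is named, with each barrier counted from the reactant at its lowest located minimum. For the climb out of the ring, the calculation finds a 30.9 kcal/mol barrier in electronic energy above the reactant at its lowest located minimum at ωB97M-V/def2-TZVP//B3LYP-D3(BJ)/def2-SVP in the gas phase.

Now the same three structures, with only the energy method swapped. Keeping the structures of the saddle point and of the minima on both sides as B3LYP-D3(BJ)/def2-SVP gave them, the barrier in electronic energy above the reactant at its lowest located minimum in the gas phase is 23.2 kcal/mol at B3LYP-D3(BJ)/def2-SVP, 22.3 kcal/mol at B3LYP/6-31G(d), 28.8 kcal/mol at M06-2X/6-311+G(d,p), 28.6 kcal/mol at ωB97X-D/def2-SVP and 30.9 kcal/mol at ωB97M-V/def2-TZVP. Each alternative can also be held against the level that produced the structures, one comparison at a time. In the first comparison, set against B3LYP-D3(BJ)/def2-SVP, B3LYP/6-31G(d)//B3LYP-D3(BJ)/def2-SVP moves the barrier, counted from the reactant at its lowest located minimum, by 0.9 kcal/mol, which counts as about the same, both in electronic energy in the gas phase. In the second, set against B3LYP-D3(BJ)/def2-SVP, M06-2X/6-311+G(d,p)//B3LYP-D3(BJ)/def2-SVP raises the barrier, counted from the reactant at its lowest located minimum, by 5.6 kcal/mol, both in electronic energy in the gas phase. And in the third, set against B3LYP-D3(BJ)/def2-SVP, ωB97X-D/def2-SVP//B3LYP-D3(BJ)/def2-SVP raises the barrier, counted from the reactant at its lowest located minimum, by 5.4 kcal/mol, both in electronic energy in the gas phase.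

Solvent comes last, with two continuum models for each of two solvents. Taking the first solvent, at B3LYP-D3(BJ)/def2-SVP, in electronic energy, a conductor-like polarizable continuum model of acetonitrile in place of the gas phase moves the barrier, counted from the reactant at its lowest located minimum, by 0.8 kcal/mol, which counts as about the same. With its second model, at B3LYP-D3(BJ)/def2-SVP, in electronic energy, the SMD (solvation model based on density) continuum model of acetonitrile in place of the gas phase moves the barrier, counted from the reactant at its lowest located minimum, by 0.8 kcal/mol, which counts as about the same. Turning to the other solvent, at B3LYP-D3(BJ)/def2-SVP, in electronic energy, a conductor-like polarizable continuum model of toluene in place of the gas phase moves the barrier, counted from the reactant at its lowest located minimum, by 0.3 kcal/mol, which counts as about the same. With its second model, at B3LYP-D3(BJ)/def2-SVP, in electronic energy, the SMD (solvation model based on density) continuum model of toluene in place of the gas phase moves the barrier, counted from the reactant at its lowest located minimum, by 0.4 kcal/mol, which counts as about the same.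

That leaves the far end of the path, the open chain itself. The step shows a reaction energy of 20.6 kcal/mol in electronic energy between the minima at the two ends of the path at B3LYP-D3(BJ)/def2-SVP in the gas phase. The opening has a reaction energy of 26.3 kcal/mol in electronic energy between the minima at the two ends of the path at ωB97M-V/def2-TZVP//B3LYP-D3(BJ)/def2-SVP in the gas phase.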